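I begin with the first reaction as drawn: `C[C:6](C[C:12](O)(O)[CH:13]=O)=[O:8]>>C[C@:6]1([O:8][CH:13]=O)C[C:12]1(O)O`. I read the named atoms one at a time. C6 is a ketone carbon, with a methyl group on one side and a methylene group on the other. O8 is the oxygen of that ketone, double-bonded to C6. C12 sits across the methylene from C6. It bears two hydroxyl groups and is joined to C13. C13 is an aldehyde carbon, with its own hydrogen and its own double-bonded oxygen. That makes four labels, and the chain runs methyl, C6, methylene, C12, C13.

Now the second reaction as drawn: `C=C(O)[C:9](C[CH:1]([OH:3])[CH3:11])=[O:10]>>C=C(O)[C:9](C[CH:1]=[O:3])([OH:10])[CH3:11]`. C9 is a ketone carbon too. It has a methylene group on one side and an enol carbon on the other. That enol carbon carries a hydroxyl group and a double bond to a terminal methylene group. O10 is the ketone oxygen on C9. C1 sits across the methylene from C9. It is a carbinol carbon with one hydrogen of its own. O3 is the hydroxyl oxygen on C1, and H3 is the hydrogen on O3. C11 is a methyl carbon, also on C1. That makes six named atoms. Every atom is neutral in all four drawings.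

I go back to the first reaction and follow its bonds. C12-C6 forms. C12-C13 breaks. C13-O8 forms. C6-O8 drops to a single bond. I count two bonds forming, one breaking and one changing order. Now I check each atom. C6 starts with three neighbours and ends with four: the methyl, the methylene, O8 and C12. C12 keeps both hydroxyl groups and the methylene, and swaps C13 for C6. C13 keeps its hydrogen and its double-bonded oxygen, and swaps C12 for O8. The ring of three carbon atoms holds C6, the methylene carbon and C12, which makes a cyclopropane. O8 links C6 to C13, and that end of the product is a formate ester. The ketone and the aldehyde are gone. In the calculation, C6, O8, C13 and C12 form a ring of four atoms at the saddle point.

I do the same for the second reaction. C11-C9 forms. C1-C11 breaks. The methyl group has moved from C1 to C9. O10-H3 forms. O3-H3 breaks. H3 has moved from O3 to O10. C1-O3 rises to a double bond. C9-O10 drops to a single bond. I count two bonds forming, two breaking and two changing order. C9 starts with three neighbours and ends with four: the enol carbon, the methylene, O10 and C11. C1 starts with four neighbours and ends with three: the methylene, O3 and its own hydrogen. C1 is now an aldehyde carbon. C9 is now the carbon of a tertiary alcohol. The enol end stands unchanged on both sides. In the calculation, C9, O10, H3, O3, C1 and C11 form a ring of six atoms at the saddle point.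

Now I set the two drawings against each other. Each starts from a ketone, and each ketone carbon takes on a new carbon-carbon bond. Each ketone oxygen ends singly bonded. In each, one methylene stands between the ketone carbon and the other labelled carbon. Each drawing holds nine carbon and oxygen atoms. The two part at the travelling carbon. In the first reaction it is C13, and it ends on an oxygen, O8. In the second reaction it is C11, and it ends on a carbon, C9. A ring appears in the first product, and the second product has none. One ends as an ester, the other as an aldehyde with a tertiary alcohol.

I lay the two drawings side by side, and one or more of the bonds that form or break in the second reaction end at a hydrogen atom, in the first reaction none does; both start from one molecule and end as one; the two are paired because their electronic barriers lie within 5.0 kcal/mol, their heavy atoms within three, they share no molecule and are not of one class.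

Now I look for the hydrogens in the drawings. In the first reaction they sit on the methyl, the methylene, the two hydroxyl groups and C13. In the second reaction they sit on the terminal methylene, the enol hydroxyl, the chain methylene, C1, C11 and O3.

All barriers here stand at ωB97M-V/def2-TZVP on geometries from B3LYP-D3(BJ)/def2-SVP in the gas phase; each barrier is counted from the minimum at the reactant end of the path. Zero-point and thermal terms come from a frequency calculation at B3LYP-D3(BJ)/def2-SVP, at 298.15 K.

For the first reaction, in kcal/mol: 72.6 in electronic energy, 71.6 with zero-point energy, 70.8 as an enthalpy, 73.7 as a free energy (harmonic, 1 atm), 73.0 as a free energy (low modes after Grimme, 1 M).

For the second reaction, in kcal/mol: 72.8 in electronic energy, 68.9 with zero-point energy, 68.6 as an enthalpy, 70.2 as a free energy (harmonic, 1 atm), 69.6 as a free energy (low modes after Grimme, 1 M).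

Moving the standard state from 1 atm to 1 M leaves both free-energy barriers as they are: in each reaction one species goes in and one saddle point comes out. What is left of the last step once the standard state is set aside, -0.7 in the first reaction and -0.6 kcal/mol in the second, is the low modes' treatment after Grimme.

In electronic energy the two barriers lie within 1.0 kcal/mol of each other; in free energy (low modes after Grimme, 1 M) the first reaction's is the higher by 3.4 kcal/mol. Zero-point energy changes the first reaction's barrier less the second's by +2.9, the step to enthalpy by -0.5, the step to free energy by +1.3 and the last step by -0.1 kcal/mol: +3.6 kcal/mol in all, from -0.2 kcal/mol in electronic energy to +3.4 kcal/mol in free energy (low modes after Grimme, 1 M); a plus raises the first reaction's barrier against the second's. No other step moves the gap as far as zero-point energy does; in 74 of every 100 pairs of this kind (a hydrogen at the changing bonds in one reaction alone; both from one molecule to one) chosen as this one is, computed alike, in which one step leads at all, the same step leads. Adding zero-point energy moves the second reaction's barrier by -3.9 and the first reaction's by -1.0 kcal/mol: the second reaction's step is the lower.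

O3-H3 is the hydroxyl bond on C1, across the methylene from C9. Counted off the drawings, the first reaction has eight bonds to hydrogen at its start and the second ten. Above 2,500 cm-1 the first reaction has eight modes in the reactant and eight at the saddle point, the second ten and nine; in both the first count equals the number of bonds to hydrogen atoms; in the second reaction one bond to hydrogen breaks, O3-H3, and one such mode is missing at the saddle point; in the first reaction none breaks and none is missing. The first reaction's zero-point step has +0.3 from the modes above 2,500 cm-1 and -1.3 kcal/mol from all other modes together, the second's -5.1 and +1.2 kcal/mol: the part of the modes above 2,500 cm-1 is the lower in the second reaction. The zero-point step is the lower where a hydrogen is among the atoms whose bonds form or break, as in 79 of 100 pairs of this kind; here every pair of the kind is counted, whichever step leads, and only the two zero-point steps are compared. Stretches of bonds to hydrogen make up the modes above 2,500 cm-1; the second reaction's saddle point has one such stretch fewer than the reactant, that of the bond to hydrogen that breaks, and that stretch's zero-point energy comes off the barrier; the modes above 2,500 cm-1 put 5.4 kcal/mol between the two zero-point steps, and all other modes together close 2.5 kcal/mol of that gap again.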